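Start with what hangs on the reacting atoms of `C[Si](C)(C)O[C:3](=[CH2:2])[O:4][CH2:6]/[CH:9]=[CH:5]/Cl`. C2 is a methylene end with two hydrogens, double-bonded to C3. C3 carries two oxygens: one bears the trimethylsilyl group, the other is O4. O4 is bonded to C6, a methylene carbon, and C6 is bonded to C9. C9 is double-bonded to C5, and C5 bears the chlorine, which stands trans to C6 across that double bond. Read along the chain, six atoms lie between the two ends that have to meet: C2, C3, O4, C6, C9 and C5.

Both paths change the same bonds, and the reaction as drawn is `C[Si](C)(C)O[C:3](=[CH2:2])[O:4][CH2:6]/[CH:9]=[CH:5]/Cl>>C[Si](C)(C)O[C:3]([CH2:2][C@@H:5](Cl)[CH:9]=[CH2:6])=[O:4]`. C2-C5 forms and O4-C6 breaks. C3-O4 rises to a double bond, the carbonyl of the product. C6-C9 rises to a double bond, the new vinyl end. C2-C3 drops to a single bond, and C9-C5 drops to a single bond. The trimethylsilyl group stays on its oxygen throughout, and the chlorine stays on C5, which ends up as a stereocentre between the vinyl group and the methylene carbon C2.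

The fork lies in a ring shape. At the transition state the reacting atoms form a ring of six atoms: on one path that ring is a chair, on the other a boat. The chair path ends at `[CH2:6]=[CH:9][C@H:5](Cl)[CH2:2][C:3](=[O:4])O[Si](C)(C)C` and the boat path at `[CH2:6]=[CH:9][C@@H:5](Cl)[CH2:2][C:3](=[O:4])O[Si](C)(C)C`. These two drawings differ at C5 alone, in the hand of that centre. They are mirror images, and the hand drawn is arbitrary: the reactant is achiral, so each path gives both enantiomers. On which ring shape is the barrier the lower one, and by how much? And within each ring, which bond has moved on further, the new one or the old one?

By bond order is meant the Wiberg bond order in the IAO basis, by charge the IAO charge, at B3LYP-D3(BJ)/def2-SVP. Take the chair ring, with C2-C5 closing and O4-C6 opening. In the calculation, O4-C6 is further along than C2-C5 at the chair transition state. Now the boat ring, with the same pair of bonds. Here too the optimised structure speaks plainly: at the boat transition state, O4-C6 is further along than C2-C5. And where do these two saddle points stand on the road from starting material to product? The transition state is early in both paths.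

That leaves the energy of each ring, measured from the one starting structure that the paths share. Unless something else is named, an energy here is an electronic energy at ωB97M-V/def2-TZVP on geometries from B3LYP-D3(BJ)/def2-SVP in the gas phase, and a barrier is counted from the reactant at its lowest located minimum. In the computed energies, going from the boat path to the chair path lowers the barrier in electronic energy above the reactant at its lowest located minimum at ωB97M-V/def2-TZVP//B3LYP-D3(BJ)/def2-SVP in the gas phase by 2.6 kcal/mol, from 28.4 kcal/mol to 25.8 kcal/mol. The chair path is favoured over the boat path, of the paths computed.

What sets the two rings apart? Do they differ in how far the bonds have moved, or in the charge on the reacting atoms? The two paths are about the same in the share of its change in bond order that C2-C5 has made, the share of its change in bond order that O4-C6 has made, the charge on C2, the charge on O4, the charge on C6 and the charge on C5, all at the transition state. The difference left is the ring shape itself.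

What about the two ends of the reaction? In the calculation, the reaction energy in electronic energy between the separate, relaxed molecules of the two sides at ωB97M-V/def2-TZVP//B3LYP-D3(BJ)/def2-SVP in the gas phase on the boat path, -34.4 kcal/mol, and that on the chair path, -34.9 kcal/mol, are about the same. Enantiomers have the same energy, so the small gap can only come from the conformers computed. A second pair of barriers stands beside the pair given above. The barrier in electronic energy above the reactant at its lowest located minimum at B3LYP-D3(BJ)/def2-SVP in the gas phase on the chair path, 20.9 kcal/mol, is lower than that on the boat path, 22.7 kcal/mol.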